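Let us put the step on the board and look at what sits where: `CS[C:5](=[S:9])[O:4][CH2:1]/[CH:3]=[CH:6]/c1ccccc1F>>CS[C:5]([S:9][C@@H:6](c1ccccc1F)[CH:3]=[CH2:1])=[O:4]`. C5 carries a methylthio group, a double bond to S9 and a single bond to O4. O4 is joined to the methylene carbon C1, C1 to C3, and C3 is drawn with a double bond to C6. C6 carries the fluorophenyl ring.

Now we read across the arrow. S9-C6 forms and O4-C1 breaks. C5-O4 rises to a double bond while S9-C5 drops to a single bond. C1-C3 rises to a double bond and C3-C6 drops to a single bond. The step drawn here, read from left to right, is a [3,3] rearrangement of an O-allylic thiono compound to the S-allylic thiolo compound, drawn as one step. At the saddle point the reacting atoms form a ring of six atoms, and its shape is a boat.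

One saddle point, then, and we want its barrier. How high is it? From where do we count it? How much does the number move when we change the level and keep the structures? Let us fix our terms.

The setting, unless another is named: electronic energy, ωB97M-V/def2-TZVP//B3LYP-D3(BJ)/def2-SVP, the gas phase, with a barrier measured from the reactant at its lowest located minimum. For this step the calculation finds a 29.4 kcal/mol barrier above the reactant at its lowest located minimum, in electronic energy at ωB97M-V/def2-TZVP//B3LYP-D3(BJ)/def2-SVP in the gas phase.

What about the starting point? The left side of the arrow holds one molecule, so there are no two partners to separate. We write a second count on the board, a 29.4 kcal/mol barrier above the minimum at the reactant end of the path, in electronic energy at ωB97M-V/def2-TZVP//B3LYP-D3(BJ)/def2-SVP in the gas phase.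

Next we turn to the level of theory, with the structures left alone. With the saddle point and the minima on both sides kept as optimised at B3LYP-D3(BJ)/def2-SVP, the barrier in electronic energy above the reactant at its lowest located minimum in the gas phase comes to 23.1 kcal/mol at B3LYP-D3(BJ)/def2-SVP, 21.4 kcal/mol at B3LYP-D3(BJ)/def2-TZVP, 27.4 kcal/mol at PBE0-D3(BJ)/def2-SVP, 27.7 kcal/mol at ωB97X-D/6-311+G(d,p) and 29.4 kcal/mol at ωB97M-V/def2-TZVP.

And what does each change do, set against the level that produced the geometries? We begin with the basis set on the same functional. Going from B3LYP-D3(BJ)/def2-SVP to B3LYP-D3(BJ)/def2-TZVP//B3LYP-D3(BJ)/def2-SVP, in electronic energy in the gas phase, lowers the barrier, counted from the reactant at its lowest located minimum, by 1.7 kcal/mol. Now we change the functional and keep the basis set. Going from B3LYP-D3(BJ)/def2-SVP to PBE0-D3(BJ)/def2-SVP//B3LYP-D3(BJ)/def2-SVP, in electronic energy in the gas phase, raises the barrier, counted from the reactant at its lowest located minimum, by 4.3 kcal/mol. The last comparison changes both. Going from B3LYP-D3(BJ)/def2-SVP to ωB97X-D/6-311+G(d,p)//B3LYP-D3(BJ)/def2-SVP, in electronic energy in the gas phase, raises the barrier, counted from the reactant at its lowest located minimum, by 4.6 kcal/mol.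

Where does the step lead? We are left with the thiolo compound on the right of the arrow. The step shows a -4.7 kcal/mol reaction energy between the minima at the two ends of the path, in electronic energy at B3LYP-D3(BJ)/def2-SVP in the gas phase. The calculation also gives a -7.2 kcal/mol reaction energy between the minima at the two ends of the path, in electronic energy at ωB97M-V/def2-TZVP//B3LYP-D3(BJ)/def2-SVP in the gas phase.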